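`O=[N+]([O-])c1cccc([C:1]#[N+:5][N-:7][C:6](c2ccccc2)=[O:4])c1>>O=[N+]([O-])c1cccc(-[c:1]2[o:4][c:6](-c3ccccc3)[n:7][n:5]2)c1`

`Brc1ccc([C:1]#[N+:5][N-:7][C:6](c2ccccc2)=[O:4])cc1>>Brc1ccc(-[c:1]2[o:4][c:6](-c3ccccc3)[n:7][n:5]2)cc1`

The pair shown is made of two reactions of a single class: from left to right as drawn, a ring closure of an N-acyl nitrile imine to a 1,3,4-oxadiazole each time.

One change separates the two structures: the aryl group on C1 is 3-nitrophenyl in the 3-nitrophenyl member and 4-bromophenyl in the 4-bromophenyl member. Left-hand side, for both members: an open chain. C1 carries the aryl group and is triply bonded to N5, which has a formal plus charge. N5 is bonded to N7, which has a formal minus charge, and N7 is bonded to C6, a carbonyl carbon with O4 as its oxygen and a phenyl ring on it. Right-hand side, for both members: an oxadiazole, a five-membered ring. Going round it, the ring atoms are C1, O4, C6, N7 and N5. The new bond is C1-O4, and it closes the ring. No bond is gone outright, but C6-O4 drops to a single bond, N7-C6 rises to a double bond, and C1-N5, triple on the left-hand side, is a ring bond on the right-hand side. The formal charges on N5 and N7 are gone. The varied aryl group is bonded directly to C1 on both sides, an atom whose bonds change. Within that group, the nitro group of the 3-nitrophenyl member stands meta to the ring carbon bonded to C1, and the bromine of the 4-bromophenyl member stands para to it.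

Reaction energies are ranked with their signs, the more negative being the lower, and not ranked at 1.0 kcal/mol or less apart; the four numbers rest on the structures optimised at B3LYP-D3(BJ)/def2-SVP, on which the harmonic frequencies are computed at the same level; what is compared throughout is the reaction energy at B3LYP-D3(BJ)/def2-SVP in the gas phase; right-hand side less left-hand side, taken between the reactant and the product, each at its lowest located minimum: that is either member's reaction energy; each free energy is that of ideal gases at 1 atm and 298.15 K.

The 3-nitrophenyl member's reaction energy in electronic energy amounts to -33.8 kcal/mol, the 4-bromophenyl member's to -32.7 kcal/mol: a difference of 1.1 kcal/mol, and the 3-nitrophenyl member lies lower.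

The 3-nitrophenyl member has a reaction energy of -30.3 kcal/mol in free energy, the 4-bromophenyl member one of -29.2 kcal/mol; the 3-nitrophenyl member's reaction energy is the lower of the two, by 1.1 kcal/mol.

The 4-bromophenyl member's reaction energy less the 3-nitrophenyl member's equals the energy of an exchange on paper, in which the 4-bromophenyl member's reaction runs forwards and the 3-nitrophenyl member's backwards.

As the kind of energy changes, the 3-nitrophenyl member's reaction energy shifts by +3.5 kcal/mol, the 4-bromophenyl member's by +3.5 kcal/mol: the difference stays at +1.1 kcal/mol, the same to the tenth.

In this class, where 56 pairs of 53 reactions are counted, signs aside, the median is 3.7 kcal/mol for a reaction energy's shift and 0.3 kcal/mol for a difference's change, and 0.7 kcal/mol bounds the change in eight pairs out of ten; 30 pairs can be ranked in electronic energy, and in free energy the ranking is unchanged in 29, reversed in none and lost, as too close, in 1; this pair was itself counted.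

If a further pair from the class is to be judged, estimate the difference in free energy by the one in electronic energy; eight times out of ten the two lie within 0.7 kcal/mol; the lower member stays the lower in 29 of 30 pairs that can be ranked; the 0.3 kcal/mol of a difference compares with 3.7 kcal/mol for a reaction energy on its own: at least double; what is measured is the change of the kind of energy, not the error of the harmonic treatment.

In this pair the difference is the same to the tenth at both settings, within the rule's 0.7 kcal/mol; the 3-nitrophenyl member stays the lower member, in electronic energy and in free energy.

How often such an estimate holds was counted on some computed cases of the class; for further cases it may hold less often.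

On the same geometries the more reliable ωB97M-V/def2-TZVP gives electronic reaction energies of -42.9 kcal/mol for the 3-nitrophenyl member and -41.6 kcal/mol for the 4-bromophenyl member.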